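`C[c:10]1[n:2][n:6][cH:5][n:1][n:8]1.CC(C)[C:4]#[CH:9]`

A methyl group sits on C10 of the azine ring and a hydrogen on C5, the ring atom across from it; C10 stands between the ring nitrogens N2 and N8, and C5 between N6 and N1. In the alkyne, an isopropyl group sits on C4 and a hydrogen on C9, the terminal carbon. The step as drawn is `C[c:10]1[n:2][n:6][cH:5][n:1][n:8]1.CC(C)[C:4]#[CH:9]>>CC(C)[C:4]1=[CH:9][C@@:10]2(C)[N:2]=[N:6][C@@H:5]1[N:1]=[N:8]2`. The step drawn here, read from left to right, is a Diels-Alder reaction of an azine with an alkyne. The product holds all the atoms of both reactants. Two bonds are new, C10-C9 and C5-C4, and no bond is gone. C9-C4, a triple bond in the alkyne, is a double bond in the product. N2-N6 and N8-N1 each rise to a double bond, and C10-N2, C10-N8, N1-C5 and N6-C5 each drop to a single bond. C10 in the product has four single bonds, to its methyl group, N2, N8 and C9, and C5 has four single bonds, to its hydrogen, N1, N6 and C4. These two carbons are the bridgeheads of the product, joined by three bridges of two atoms each: N2 and N6, N8 and N1, C9 and C4. By reaction energy is meant the difference between the separate, relaxed molecules of the two sides; the energies are electronic, in the gas phase; both levels are run on one set of geometries, from B3LYP-D3(BJ)/def2-SVP. For this step the calculation gives a reaction energy of -31.6 kcal/mol at B3LYP/def2-SVP and of -40.5 kcal/mol at B3LYP-D3(BJ)/def2-SVP: a shift of -8.9 kcal/mol. Among the 182 steps counted for this class, the same change of level shifts the reaction energy by -8.8 kcal/mol in the median, by -11.0 kcal/mol to -6.9 kcal/mol in eight of ten; this step, one of those counted, lies inside that span. For a further step of this class, the reaction energy at B3LYP-D3(BJ)/def2-SVP is estimated as the one at B3LYP/def2-SVP less 8.8 kcal/mol, with a margin of 2.2 kcal/mol, as far as that span reaches from the median; the margin is on the shift between the two levels alone, not on how accurate either level is. Worked on this step, -31.6 kcal/mol less 8.8 kcal/mol makes -40.4 kcal/mol, against -40.5 kcal/mol at B3LYP-D3(BJ)/def2-SVP, 0.1 kcal/mol away, inside the margin; if the 8.8 kcal/mol is left out, the gap comes to 8.9 kcal/mol.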